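`N#[N+][C:2]([C:8]#[N:3])=[CH:6][O-:9]`

A: Start with the ring in which the bonds change. It has five atoms: H6, C6, C2, C8 and N3. In the reactant `N#[N+][C:2]([C:8]#[N:3])=[CH:6][O-:9]`, C6 carries H6 and the oxide oxygen O9 and is joined to C2. C2 holds the diazonium group and the cyano carbon C8, and C8 ends in N3.

B: And the ring is open between H6 and N3 as drawn. What are the products?

A: Carbon monoxide, `[O+:9]#[C-:6]`, and the zwitterionic fragment `N#[N+][C:2]#[C:8][NH-:3]`. The whole change is `N#[N+][C:2]([C:8]#[N:3])=[CH:6][O-:9]>>[O+:9]#[C-:6].N#[N+][C:2]#[C:8][NH-:3]`.

B: Then list the bonds.

A: N3-H6 forms. C6-H6 breaks. C2-C6 breaks as well, so C6 leaves with O9 alone. In the drawings C6-O9 goes to a triple bond, N3-C8 goes from triple to single, and C8-C2 goes from single to triple.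

B: So H6 crosses from C6 to N3, and the carbon skeleton is cut at C6. My questions are these. Where on the path does the transition state lie? Does H6 leave C6 as it arrives at N3, or are these two separate events? How high is the barrier?

A: Two conventions come in here. One is that by bond order is meant the Wiberg bond order in the IAO basis, by charge the IAO charge. The other is that barriers are counted from the minimum at the reactant end of the path; unless something else is named they are given in electronic energy, in the gas phase, at B3LYP-D3(BJ)/def2-SVP.

B: Agreed. Take a point near the reactant end. I want the distance from H6 to N3, and the state of both bonds at C6.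

A: The calculation places it as follows: 3% into the stretch of the path in which the bonds change, the electronic energy at B3LYP-D3(BJ)/def2-SVP in the gas phase stands at 26.6 kcal/mol above the minimum at the reactant end of the path; N3-H6 is 2.19 Å long (bond order 0.01), C6-H6 is 1.12 Å long (0.88), C2-C6 is 1.64 Å long (0.90).

B: Now the location of the saddle point on that same scale.

A: According to the calculation, the transition state comes at 70% of the stretch of the path in which the bonds change.

B: And its character, judged by the bonds?

A: Judged by how far the bond changes have come, the transition state is central.

B: What does it cost to get there?

A: The calculation gives a 62.3 kcal/mol barrier in electronic energy above the minimum at the reactant end of the path at B3LYP-D3(BJ)/def2-SVP in the gas phase. A single-point energy on the same geometry gives a 66.9 kcal/mol barrier in electronic energy above the minimum at the reactant end of the path at ωB97M-V/def2-TZVP//B3LYP-D3(BJ)/def2-SVP in the gas phase.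

B: Now the hydrogen. It has one bond to give up and one to make. How are these two related along the path?

A: The calculation settles that: along the path C6-H6 and N3-H6 change together.

B: Is there any break in the path, a second phase?

A: The path has a single stage.

B: Then go to the product end. I want to see whether H6 has settled on N3, and how distant C6 now is from both H6 and C2.

A: There the calculation shows this state: 99% into the stretch of the path in which the bonds change, the electronic energy at B3LYP-D3(BJ)/def2-SVP in the gas phase stands at 45.4 kcal/mol above the minimum at the reactant end of the path; N3-H6 is 1.04 Å long (bond order 0.80), C6-H6 is 2.10 Å long (0.06), C2-C6 is 2.49 Å long (0.09).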